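Let us begin with what the forecaster has in front of it: the structures, the bonds that change, the level and the medium, and none of the calculation's numbers. We write the step on the board: `O=c1n(COCCO)[c:5](c(C)c([nH]1)=O)[Cl:1].[NH:4]1CCCC1>>n1(COCCO)[c:5](c(C)c(=O)[nH]c1=O)[NH+:4]1CCCC1.[Cl-:1]`. In kind, the step is an attack of a neutral amine on a heteroaryl carbon that carries chlorine. In the drawing, C5 bears Cl1 and is bonded to the ring nitrogen that carries the side chain. N4 is the nitrogen of the pyrrolidine. The C5-N4 bond forms and the C5-Cl1 bond breaks.

Now we follow the forecaster's reasoning. It pictured C5 as the electrophilic position of an enone-like unit. The forecaster expected the carbonyl group at the other end of the double bond to take up the incoming negative charge. It judged the ring only moderately activated, because the ring nitrogen on C5 and the neighbouring methyl group would donate electron density. The forecaster reasoned that the main cost in the gas phase would be charge separation, with two neutral molecules going over to an ammonium cation and a chloride anion. It expected one concerted, strongly polar transition state with addition fairly advanced. The forecaster expected the departing chloride to be stabilised mainly by a contact with the hydrogen on N4. It reasoned that bringing two molecules together would add an entropy penalty to the free energy. Those costs should set the barrier, even with the internal ion-pair stabilisation. The forecaster expected C5-N4 to be fairly short but clearly longer than a finished bond. It expected C5-Cl1 to be stretched, since charge would have to build up on the chlorine for the amine to bond fully.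

Now we turn to the calculation. Both geometries and energies rest on a neural network potential named OrbMol v2. From here on, numbers mean gas-phase free energy (Grimme's treatment of low modes, at 298 K and 1 atm), measured from the isolated molecules. The step comes out with a barrier of 27.8 kcal/mol. The blind forecast of 39.0 kcal/mol for the barrier ended up 11.2 kcal/mol too high. One initial conformer lies behind the barrier.

Next come the charges and the bonds. Charges and Wiberg bond orders are those of GFN2-xTB. Between the two partners, the pyrrolidine has given up electron density at the saddle point, and the substrate has taken up electron density at the saddle point.

We set two pictures of the new bond side by side: C5-N4 at 1.46 Å at the path's end and C5-N4 at 1.71 Å in the transition structure. The forecast of 1.70 Å for C5-N4 turned out 0.01 Å too short. On the board we add a C5-N4 bond order of 0.61 and a C5-Cl1 bond order of 0.81. For the carbon-chlorine distance we write C5-Cl1 at 1.72 Å at the reactant end of the path and C5-Cl1 at 1.88 Å in the transition state. The forecast of 2.30 Å for C5-Cl1 came out 0.42 Å too long. The potential was fitted to ωB97M-V in def2-TZVPD. A correction fitted to DFT on similar steps lowered the energy of the saddle point by three tenths of a kcal/mol. The drawing leaves out a hydrogen bond from a hydrogen on nitrogen of the pyrrolidine to a bridging oxygen of the substrate, present at the saddle point.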